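The reaction `C[C:6]1=[C:7](C(F)(F)F)[CH2:8][CH:11]=[CH:4][CH2:1]1>>C[c:6]1[c:7](C(F)(F)F)[cH:8][cH:11][cH:4][cH:1]1.[H][H]` starts from a six-membered ring in which a trifluoromethyl group sits on C7, next to the methylene carbon C8, and a methyl group sits on C6, next to the methylene carbon C1. The step drawn here, read from left to right, is a loss of dihydrogen from a cyclohexa-1,4-diene to an arene. C8 carries H8 and a second hydrogen, C1 carries H1 and a second hydrogen, and these two carbons stand opposite each other across the ring. Two short paths of ring atoms link them: C7 and C6 on one side, joined by a double bond, and C11 and C4 on the other, also joined by a double bond. The hydrogens that leave are H8 and H1: H8-C8 breaks, C1-H1 breaks, and H8-H1 forms, which gives a free dihydrogen molecule. New in `C[c:6]1[cH:1][cH:4][cH:11][cH:8][c:7]1C(F)(F)F` is the benzene ring, in which C8 and C1 each bear one hydrogen and C8-C7, C8-C11, C6-C1 and C1-C4 gain double-bond character. On geometries from B3LYP-D3(BJ)/def2-SVP throughout: electronic energies in the gas phase, with barriers from the reactant at its lowest located minimum. At B3LYP-D3(BJ)/def2-SVP this step's barrier is 46.0 kcal/mol, at B3LYP-D3(BJ)/def2-TZVP 46.5 kcal/mol: a move by +0.5 kcal/mol. The class's own record, 100 steps computed alike: a median move of +0.4 kcal/mol, eight of ten from +0.2 kcal/mol to +0.6 kcal/mol: this step lies inside that span. For a next step computed alike expect the barrier at B3LYP-D3(BJ)/def2-TZVP within 0.2 kcal/mol of its barrier at B3LYP-D3(BJ)/def2-SVP plus the class's median: it held in eight of ten or more of these steps. This step's own barriers, 46.0 kcal/mol at B3LYP-D3(BJ)/def2-SVP and 46.5 kcal/mol at B3LYP-D3(BJ)/def2-TZVP, differ by 0.5 kcal/mol; adding the median gives 46.4 kcal/mol and leaves 0.1 kcal/mol: within the allowance. This step does not belong to the 100 steps counted.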